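`C[C:1]#[N+:4][O-:2].CC[C:9]#[C:3]C`

Five atoms make up the ring in which the bonds change: C1, N4 and O2 of the one reactant, C9 and C3 of the other. The reaction as drawn is `C[C:1]#[N+:4][O-:2].CC[C:9]#[C:3]C>>CC[c:9]1[o:2][n:4][c:1](C)[c:3]1C`. The step drawn here, read from left to right, is a 1,3-dipolar cycloaddition of a nitrile oxide to an alkyne.

In `C[C:1]#[N+:4][O-:2]`, C1 carries a methyl group and is triply bonded to N4, which bears the formal positive charge. O2 is bonded to N4 and bears the formal negative charge. The chain C1, N4, O2 therefore has a carbon at one end and an oxygen at the other. In `C[C:3]#[C:9]CC`, a triple bond joins C3, which carries a methyl group, to C9, which carries an ethyl group. Two bonds form: C1-C3 joins carbon to carbon, and O2-C9 joins the oxygen to the carbon bearing the ethyl group. The two ends of the chain meet the two ends of the triple bond, so a ring closes. Every atom of both reactants stays in `CC[c:9]1[o:2][n:4][c:1](C)[c:3]1C`, where methyl groups stand on C1 and C3 and the ethyl group stands on C9. C1-N4 and C3-C9 are drawn as triple bonds in the reactants, and both are ring bonds in the product.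

The structures alone leave open how high the barrier is and where on the path the transition state lies. Unless something else is named, barriers are counted from the complex of the two partners and given in electronic energy, in the gas phase, at B3LYP-D3(BJ)/def2-SVP. The charges are IAO charges and the bond orders are of Wiberg's kind, in the IAO basis.

The pairs of atoms to watch are C1 with C3 and O2 with C9: once 2% of the stretch of the path in which the bonds change lies behind, the electronic energy at B3LYP-D3(BJ)/def2-SVP in the gas phase has come to 14.1 kcal/mol above the complex of the two partners; C1-C3 measures 2.55 Å (bond order 0.07), O2-C9 measures 2.52 Å (0.06). Where does the transition state lie? The transition state comes at 23% of the stretch of the path in which the bonds change. How high does it stand? The calculation gives a barrier of 18.9 kcal/mol above the complex of the two partners, in electronic energy at B3LYP-D3(BJ)/def2-SVP in the gas phase. Beside it stands a barrier of 21.5 kcal/mol above the complex of the two partners, in electronic energy at ωB97M-V/def2-TZVP//B3LYP-D3(BJ)/def2-SVP in the gas phase. How far have the two forming bonds come at the transition state? Early or late is judged here by the bond orders: on average the two forming bonds have come 19% of their way at the transition state (early under 40%, late over 60%), which makes it early; the place on the way, in per cent of the stretch, is a second measure.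

Again the atoms to look at are C1, C3, O2 and C9: once 51% of the stretch of the path in which the bonds change lies behind, the electronic energy at B3LYP-D3(BJ)/def2-SVP in the gas phase has come to 4.2 kcal/mol above the complex of the two partners; C1-C3 measures 1.86 Å (bond order 0.71), O2-C9 measures 2.09 Å (0.50). The path goes on beyond the point at 51% of that stretch: the energy there is still 76.1 kcal/mol above the minimum at the product end of the path. The step has a reaction energy of -71.9 kcal/mol between the minima at the two ends of the path, in electronic energy at B3LYP-D3(BJ)/def2-SVP in the gas phase.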